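`CN(C)C(=O)[C:1]1=[CH:8][C@@H:11]2[CH:9]=[C:3](C)[C@H:2]1[O:4][C:7]2=O`

What becomes of C11-C7 and C2-O4 in `CN(C)C(=O)[C:1]1=[CH:8][C@@H:11]2[CH:9]=[C:3](C)[C@H:2]1[O:4][C:7]2=O>>CN(C)C(=O)[c:1]1[cH:2][c:3](C)[cH:9][cH:11][cH:8]1.O=[C:7]=[O:4]`, and what stands on each side of the arrow?

The step drawn here, read from left to right, is a retro-Diels-Alder loss of carbon dioxide from the bicyclic adduct of a 2-pyrone and an alkyne.

C11-C7 and C2-O4 are the two bonds that break. No new bond joins atoms that are apart in the reactant. The reactant is a bridged lactone with C2 and C11 as its bridgeheads. Three bridges run between them: the alkene carbons C1 and C8, the alkene carbons C3 and C9, and the ester link of O4 and C7. C2 carries one hydrogen and is bonded to C1, C3 and O4. C11 carries one hydrogen and is bonded to C8, C9 and C7. C1 bears the dimethylamide group and C3 bears the methyl group, while C8 and C9 each carry one hydrogen. C7 is the carbonyl carbon of the lactone, with a second oxygen doubly bonded to it. C2 and C11 are stereocentres as drawn in the reactant.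

Two molecules stand on the product side. One is a benzene ring that bears the dimethylamide group on C1 and the methyl group on C3, with C2 between them. C3-C2, C2-C1, C11-C9 and C11-C8, single as drawn in the reactant, gain double-bond character as bonds of this ring. C9-C3 and C8-C1, double as drawn in the reactant, are bonds of the same ring on the product side. The other molecule is carbon dioxide, made up of C7, O4 and the carbonyl oxygen, and in it O4-C7 rises to a double bond.

The energies are electronic, in the gas phase; each reaction energy is taken between the separate, relaxed molecules of the two sides; one set of geometries, optimised at B3LYP-D3(BJ)/def2-SVP, serves both levels. For this step the calculation gives a reaction energy of -42.7 kcal/mol at M06-2X/def2-TZVP and of -40.4 kcal/mol at ωB97M-V/def2-TZVP; that is a shift of +2.3 kcal/mol. In this class, with 367 steps counted, the median shift is +2.7 kcal/mol and eight of ten fall between +2.4 kcal/mol and +3.2 kcal/mol; among those counted, this step lies under that span. For a further step of this class, its reaction energy at M06-2X/def2-TZVP plus 2.7 kcal/mol stands for the one at ωB97M-V/def2-TZVP; the margin is 0.5 kcal/mol (how far the span above reaches from its median); what the margin covers is the shift's spread among the counted steps, not the error of either level. For this step the rule yields -42.7 kcal/mol plus 2.7 kcal/mol, that is -40.0 kcal/mol, against -40.4 kcal/mol at ωB97M-V/def2-TZVP, a gap of 0.4 kcal/mol, inside the margin; a step beyond the span's end nearer the median can still lie inside the margin, which is the span's longer side.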